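I start at the reactant end, with every bond as drawn. One molecule is the aryl azide `Clc1cccc([N:1]=[N+:2]=[N-:5])c1`. The other is the methyl-substituted cyclopropene `C[C:6]1=[CH:4]C1`. I read the azide. N1 carries the chlorophenyl ring. N2 sits in the middle and bears the formal positive charge. N5 is the terminal nitrogen and bears the formal negative charge. I read the cyclopropene. C6 carries the methyl group. C4 carries a hydrogen. The two carbons are joined by the double bond of a ring of three carbons.

Now the product, `C[C@@:6]12C[C@@H:4]1[N:1](c1cccc(Cl)c1)[N:2]=[N:5]2`. I compare it with the reactants atom by atom. N1-C4 forms. N5-C6 forms. C4-C6 drops to a single bond, and so does N1-N2. The small carbon ring is still there, now fused to a new ring that holds three nitrogens and two carbons. The chlorophenyl group stays on N1 and the methyl group stays on C6. That is the bookkeeping. I commit to it and move on.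

The reacting atoms are N1, N2, N5, C6 and C4, and at the transition state they form a ring of five atoms.

What is open? Where on the path does the transition state lie? How high is it? How do the two new bonds stand at each point I look at? In how many stages do the bonds change?

I need conventions. For the energies, the level is B3LYP-D3(BJ)/def2-SVP in the gas phase and the energies are given in electronic energy, unless something else is named; a barrier is counted from the complex of the two partners. For the rest, the charges are IAO charges and the bond orders are of Wiberg's kind, in the IAO basis.

I walk forward from the reactant end. The things to look at are the two gaps between nitrogen and carbon, and the energy that goes with them. In the calculation, at 25% of the stretch of the path in which the bonds change the electronic energy at B3LYP-D3(BJ)/def2-SVP in the gas phase is 15.8 kcal/mol above the complex of the two partners, with N1-C4 at 2.32 Å (bond order 0.18), N5-C6 at 2.31 Å (0.20).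

Next question: where is the top? On the computed path, the transition state lies at 31% of the stretch of the path in which the bonds change. Judged by how far the bond changes have come, the transition state is early.

How high is that top? The path's own level yields a 16.1 kcal/mol barrier in electronic energy above the complex of the two partners at B3LYP-D3(BJ)/def2-SVP in the gas phase. On the same geometry, the second level yields a 20.0 kcal/mol barrier in electronic energy above the complex of the two partners at ωB97M-V/def2-TZVP//B3LYP-D3(BJ)/def2-SVP in the gas phase.

Now the stages. I have two new bonds and two bonds whose drawn order changes. Is there a pause anywhere between them? The computed bond orders say that along the path the bonds change in one stage.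

I also want a marker for each new bond on its own. For the bond at the aryl-bearing nitrogen, N1-C4 reaches half of its change at 55% of the stretch of the path in which the bonds change. For the bond at the methyl-bearing carbon, N5-C6 reaches half of its change at 50% of that stretch.

I go on past the top, toward the product end. What to look at now is again the two distances, their bond orders, and where the energy stands relative to the starting complex. On the product side of the path, at 74% of the stretch of the path in which the bonds change the electronic energy at B3LYP-D3(BJ)/def2-SVP in the gas phase is 6.8 kcal/mol below the complex of the two partners, with N1-C4 at 1.87 Å (bond order 0.71), N5-C6 at 1.68 Å (0.83).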